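What sits on the reacting atoms of `Brc1ccc(CC[S@H+:3][SiH2-:5])cc1>>Brc1ccc(CC[S:3][SiH3:5])cc1`? S3 carries three different groups: H3, Si5 and a two-carbon chain that ends in a benzene ring with bromine para to the chain. Si5 carries S3 and two hydrogens besides.

As drawn, from left to right, this step is a shift of a hydrogen from sulfur to silicon in the Lewis adduct of a silylene with a single thiol molecule, the second half of the insertion into the S-H bond, computed in the gas phase.

Where do the formal charges stand? The reactant is drawn with a positive charge on S3 and a negative charge on Si5, and these two cancel, leaving a neutral molecule. The labelled drawing also gives S3 a defined configuration, as a centre with its three different groups.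

Which bonds change? The S3-H3 bond breaks and the Si5-H3 bond forms in the same step. H3 is the atom that passes between the two reacting centres, from sulfur to silicon.

What is new in the product? In `[SiH3:5][S:3]CCc1ccc(Br)cc1`, Si5 bears three hydrogens, the former H3 among them, and S3 bears Si5 and the chain. Both atoms are drawn neutral.

The geometries come from B3LYP-D3(BJ)/def2-SVP; the barriers, electronic energies in the gas phase, count from the reactant at its lowest located minimum.

Between B3LYP-D3(BJ)/def2-SVP and ωB97M-V/def2-TZVP this step's barrier moves by +4.8 kcal/mol: from 14.8 kcal/mol to 19.6 kcal/mol. In its class 141 steps are computed alike, median move +3.7 kcal/mol; between +2.9 kcal/mol and +4.8 kcal/mol fall eight of ten moves: this step lies at the upper edge of that span. On a next step computed alike the B3LYP-D3(BJ)/def2-SVP barrier and the class's median together estimate the barrier that ωB97M-V/def2-TZVP would give, allowance 1.1 kcal/mol: the sum lay that near in eight of ten or more of the steps counted. With nothing added this step's barriers at B3LYP-D3(BJ)/def2-SVP and at ωB97M-V/def2-TZVP lie 4.8 kcal/mol apart; the sum with the median is 18.5 kcal/mol, 1.1 kcal/mol the distance left: within the allowance. This step is one of the 141 steps counted.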